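A: Of the bonds in `COC(=O)[C:1]1=[C:5](C(=O)OC)[N:3](C)[C:7](=[O:6])[C:9]1=[O:2]>>COC(=O)[C:1](/[C:5](C(=O)OC)=[N:3]/C)=[C:9]=[O:2].[C-:7]#[O+:6]`, N3-C7 and C7-C9 have to break, and no new bond has to be made between atoms that start apart.

B: Then what leaves?

A: C7 with its oxygen O6. Those two bonds are the only ones tying C7 to the ring, so C7 departs with O6 as carbon monoxide, `[C-]#[O+]`.

B: What does the ring look like as drawn?

A: In `COC(=O)[C:1]1=[C:5](C(=O)OC)[N:3](C)[C:7](=[O:6])[C:9]1=[O:2]` it has five atoms: C1, C5, N3, C7 and C9. C7 is an amide carbonyl carbon, bonded to N3, and C9 next to it is a ketone carbon bearing O2, so the ring holds two neighbouring carbonyl carbons. N3 carries a methyl group. C1 and C5 are joined by a double bond, and each of them carries a methyl ester group.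

B: What remains once C7 has gone?

A: An open chain, `C/[N:3]=[C:5](\C(=O)OC)[C:1](=[C:9]=[O:2])C(=O)OC`. N3 has lost C7, so it ends with two neighbours, C5 and the methyl carbon, and N3-C5 rises to a double bond, which makes an imine. C1-C5 drops to a single bond. C9 has lost C7 as well and ends with two neighbours, C1 and O2. C9-C1 rises to a double bond, and with O2 on C9 this makes a ketene.

B: And the carbon that departs?

A: C7-O6 rises to a triple bond in carbon monoxide. C9-O2 is drawn double on both sides.

B: Do the groups on the ring move?

A: The two ester groups and the methyl group stay where they are, on C1, C5 and N3, and C1 keeps three neighbours: C5, C9 and an ester carbon.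

B: Energies are electronic, at B3LYP-D3(BJ)/def2-SVP; the barrier is counted from the minimum at the reactant end of the path; each number in a solvent rests on single points at the gas-phase geometries and is set against the gas phase; 0.5 kcal/mol or less counts as about the same.

A: The calculation finds a barrier of 42.5 kcal/mol in the gas phase.

B: In the conductor-like model acetonitrile raises the barrier by 4.7 kcal/mol and toluene raises it by 2.6 kcal/mol.

A: In SMD acetonitrile raises the barrier by 6.4 kcal/mol and toluene raises it by 4.2 kcal/mol.

B: For acetonitrile SMD leaves the barrier 1.7 kcal/mol above the conductor-like model's, the larger of the two gaps between the models.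

A: The charges are IAO charges.

B: The labelled atoms are the ring atoms C1, C5, N3, C7 and C9 and the carbonyl oxygens O2 and O6: N3-C7 and C7-C9 break, N3-C5 rises to a double bond, C9-C1 rises to a double bond, C1-C5 drops to a single bond, C7-O6 rises to a triple bond, and C9-O2 is drawn double on both sides.

A: At the transition state the labelled atoms bear 0.14 e less charge, signs aside, than at the reactant end of the path.

B: In every 100 steps computed alike whose labelled atoms bear over 0.10 e less charge, signs aside, at the transition state, acetonitrile in the conductor-like model lowers the barrier in 31, raises it in 34 and leaves it about the same in 35: this step belongs to the 34 with the higher barrier; in SMD acetonitrile raises this step's barrier.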